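`Cl[C:2]#[N+:3][O-:7].O=C1C=CC(=O)[CH:8]=[C:4]1Br`

How does the barrier of this cycloaddition change when the group on C4 of the quinone is swapped for another one?

Good question, and the place to start is the drawn structures, before any energy. Look at what sits on the reacting atoms. In all five reactions the same small molecule, `[O-][N+]#CCl`, meets a quinone, and its labelled form `Cl[C:2]#[N+:3][O-:7]` names the three atoms we need: C2 carries a chlorine and is joined to N3, and N3 is joined to O7. On the quinone the reacting pair is C4 and C8, the two ends of a ring double bond. C8 carries a hydrogen in every member. C4 carries the group that varies. Each of these two carbons also has a ring carbonyl carbon as a neighbour.

Here is the bromo reaction with its labels: `Cl[C:2]#[N+:3][O-:7].O=C1C=CC(=O)[CH:8]=[C:4]1Br>>O=C1C=CC(=O)[C@H:8]2[O:7][N:3]=[C:2](Cl)[C@@:4]12Br`. Two bonds form, C2-C4 and O7-C8. C4-C8 drops to a single bond, and C2-N3 drops to a double bond. At the transition state the reacting atoms form a ring of five atoms, and this holds for every member. The product keeps a five-membered ring made of C2, N3, O7, C8 and C4, fused to the six-membered ring of the quinone. C4 ends up with four single bonds, and the varied group stays on it, now right beside the carbon that bears the chlorine.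

Now to what differs. The five quinones are, in turn, the bromo member `O=C1C=CC(=O)[C:4](Br)=[CH:8]1`, the chloro member `O=C1C=CC(=O)[C:4](Cl)=[CH:8]1`, the acetyl member `CC(=O)[C:4]1=[CH:8]C(=O)C=CC1=O`, the fluoro member `O=C1C=CC(=O)[C:4](F)=[CH:8]1` and the methoxycarbonyl member `COC(=O)[C:4]1=[CH:8]C(=O)C=CC1=O`. They fall into two groups by the atom that stands on C4. In the bromo, chloro and fluoro members a single halogen atom is bonded to C4, and the group ends there. In the acetyl and methoxycarbonyl members a carbonyl carbon is bonded to C4, which then has a side-chain carbonyl as well as its ring carbonyl neighbour. That side-chain carbonyl carries a methyl group in the acetyl member and a methoxy group in the methoxycarbonyl member. All five use the same labels for the reacting atoms.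

What might someone say with only these drawings in hand? The forecaster reasoned that the quinone would be the electron-poor side in every member. It thought that the barrier would depend on how strongly the group on C4 lowered the acceptor orbital and polarized C8 toward O7. It also expected that the cost of making C4 tetrahedral would temper this. The forecaster argued that the acetyl and methoxycarbonyl groups would conjugate with the reacting double bond and make C8 doubly activated. The forecaster judged that the acetyl group should be the stronger acceptor of the two because the ester oxygen would feed density back into its carbonyl. That would put the acetyl barrier lowest and the methoxycarbonyl barrier next. The forecaster thought that the halogens would activate the double bond less because they would withdraw only inductively. It expected that the fluoro barrier would sit below those of the two heavier halogens because C4 should pyramidalize cheaply when it bears fluorine. It reasoned that chlorine and bromine would resist that change more, and that bromine should give the highest barrier of the five.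

Now we can turn to the calculation. The level is ωB97M-V/def2-TZVP//B3LYP-D3(BJ)/def2-SVP in the gas phase and the energies are given in electronic energy, unless something else is named; a barrier is counted from the separated molecules. The blind forecast that the barriers would rise in the order the acetyl member, the methoxycarbonyl member, the fluoro member, the chloro member and the bromo member does not hold: in rising order of the barrier in electronic energy above the separated molecules at ωB97M-V/def2-TZVP//B3LYP-D3(BJ)/def2-SVP in the gas phase: the acetyl member, 4.6 kcal/mol, and the methoxycarbonyl member, 5.4 kcal/mol, about the same; the bromo member, 8.2 kcal/mol, and the chloro member, 8.9 kcal/mol, about the same; the fluoro member, 10.1 kcal/mol. The five members span a range of 5.5 kcal/mol between the lowest and the highest value of the barrier in electronic energy above the separated molecules at ωB97M-V/def2-TZVP//B3LYP-D3(BJ)/def2-SVP in the gas phase in the series.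

A series becomes useful when we ask what else changes from member to member. Take one quantity at a time, and begin with the reaction energy. In rising order of the reaction energy in electronic energy between the separate, relaxed molecules of the two sides at ωB97M-V/def2-TZVP//B3LYP-D3(BJ)/def2-SVP in the gas phase: the methoxycarbonyl member, -51.1 kcal/mol, and the acetyl member, -50.3 kcal/mol, about the same; the bromo member, -47.3 kcal/mol, and the fluoro member, -46.6 kcal/mol, and the chloro member, -46.3 kcal/mol, about the same. Does the reaction energy go along with the barrier here?

Among the five members, in every pair that differs in both, the lower barrier in electronic energy above the separated molecules at ωB97M-V/def2-TZVP//B3LYP-D3(BJ)/def2-SVP in the gas phase goes with the lower reaction energy between the separate, relaxed molecules of the two sides; in two further pairs the barrier differs though the reaction energy does not.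

Next we look inside the transition state itself, at the two new bonds and at the charges on the reacting carbons. By bond order is meant the Wiberg bond order in the IAO basis, by charge the IAO charge, at B3LYP-D3(BJ)/def2-SVP. Start with C2-C4. In rising order of the length of C2-C4 at the transition state: the fluoro member, 2.18 Å, and the chloro member, 2.20 Å, and the bromo member, 2.21 Å, about the same; the methoxycarbonyl member, 2.26 Å, and the acetyl member, 2.28 Å, about the same. Then take O7-C8, group by group. The three halogen members give an O7-C8 distance of 2.25 Å at the transition state of the bromo member, an O7-C8 distance of 2.25 Å at the transition state of the chloro member and an O7-C8 distance of 2.29 Å at the transition state of the fluoro member. The remaining two come with an O7-C8 distance of 2.21 Å at the transition state of the acetyl member and an O7-C8 distance of 2.22 Å at the transition state of the methoxycarbonyl member. As for the place of the saddle point on the path, the transition state is early in all five members. At the transition state of the acetyl member, O7-C8 and C2-C4 are about equally far along.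

Now the charges, beginning with C4, the carbon that carries the varied group. In rising order of the charge on C4 at the transition state: the bromo member, -0.12 e, and the acetyl member, -0.11 e, and the methoxycarbonyl member, -0.11 e, about the same; the chloro member, -0.06 e; the fluoro member, 0.24 e. Does the charge on C4 go along with the barrier?

Among the five members, in every pair that differs in both, the lower barrier in electronic energy above the separated molecules at ωB97M-V/def2-TZVP//B3LYP-D3(BJ)/def2-SVP in the gas phase goes with the more negative charge on C4 at the transition state; in two further pairs the barrier differs though that charge does not.

Now turn to C8, the carbon that carries the hydrogen. In rising order of the charge on C8 at the transition state: the fluoro member, -0.18 e; the chloro member, -0.14 e, and the bromo member, -0.13 e, about the same; the acetyl member, -0.10 e, and the methoxycarbonyl member, -0.10 e, about the same. And does the charge on C8 go along with the barrier?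

Among the five members, in every pair that differs in both, the lower barrier in electronic energy above the separated molecules at ωB97M-V/def2-TZVP//B3LYP-D3(BJ)/def2-SVP in the gas phase goes with the less negative charge on C8 at the transition state.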